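How does the step `Fc1ccccc1[CH2:1][C:2][Cl:9]>>Fc1ccccc1/[CH:1]=[CH:2]\[Cl:9]` run, and how high is its barrier?

H1-C2 has to form and H1-C1 has to break, so H1 moves from C1 to C2. As drawn, from left to right, this step is a 1,2-shift of hydrogen in a singlet carbene. Now look at what sits on those two atoms. C1 carries the fluorophenyl ring, H1 and one more hydrogen, while C2 carries Cl9 and, as drawn, no hydrogen. In the product, C1-C2 rises to a double bond, and C2 holds both Cl9 and the former H1.

One convention comes in here: the bond orders are of Wiberg's kind, in the IAO basis and the charges are IAO charges, at B3LYP-D3(BJ)/def2-SVP. With that in hand, we can ask our questions. How long are the two bonds to H1 at the saddle point? How far has each one come there? Where does the saddle point lie between the two ends? How does charge shift between the atoms involved?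

The optimised structure has lengths of 1.34 Å for H1-C2 and 1.30 Å for H1-C1 at the transition state. For scale, the ends of the path offer an H1-C1 distance of 1.11 Å at the reactant end of the path and an H1-C2 distance of 1.09 Å at the product end of the path. Turning to bond orders, the saddle point has H1-C2 with a bond order of 0.43 at the transition state and H1-C1 with a bond order of 0.47. What about the other bonds at C2? The same structure has C1-C2 with a bond order of 1.46 and C2-Cl9 with a bond order of 1.10.

How far along is that? H1-C2 has made 43% of its change in bond order, and H1-C1 has made 47% of its change in bond order. The two forming and breaking bonds have made 45% of their change in bond order on average. For the transfer as a whole, the calculation reports a synchronicity of 0.96 at the transition state. The saddle point is central. Along the path the bonds change in one stage.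

Next, the charges. The moving atom has 0.20 e on H1 at the reactant end of the path and 0.25 e on H1 at the transition state. The carbon it departs from has -0.27 e on C1 at the reactant end of the path and -0.14 e on C1 at the transition state. The carbon receiving it has -0.15 e on C2 at the reactant end of the path and -0.27 e on C2 at the transition state.

That leaves the energy. What follows is electronic energy with zero-point energy at ωB97M-V/def2-TZVP on geometries from B3LYP-D3(BJ)/def2-SVP in the gas phase wherever nothing else is named, with each barrier counted from the minimum at the reactant end of the path. How high is the climb? The calculation gives a barrier in electronic energy with zero-point energy above the minimum at the reactant end of the path at ωB97M-V/def2-TZVP//B3LYP-D3(BJ)/def2-SVP in the gas phase that comes to 9.4 kcal/mol. And where does the step end? The path closes with a -55.5 kcal/mol reaction energy in electronic energy with zero-point energy between the minima at the two ends of the path at ωB97M-V/def2-TZVP//B3LYP-D3(BJ)/def2-SVP in the gas phase.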